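To the forecaster, the first thing to look at was the six-membered ring. The step as drawn is `O=[C:3]1[CH2:9][CH:1]=[C:7](c2ccccc2F)[CH2:4][O:8]1>>O=[C:3]=[O:8].Fc1ccccc1[C:7]([CH:1]=[CH2:9])=[CH2:4]`.

As drawn, from left to right, this step is a retro-hetero-Diels-Alder loss of carbon dioxide from a 3,6-dihydro-2-pyranone to a diene.

What can be read off the drawing? The ring holds C3, C9, C1, C7, C4 and O8. C3 carries the carbonyl oxygen and is bonded to both C9 and O8, while the fluorophenyl group stands on C7. C9-C3 and C4-O8 break, so C3 and O8 leave as carbon dioxide. The four carbons C9, C1, C7 and C4 remain as the diene: C9-C1 and C7-C4 rise to double bonds, and C1-C7 drops to a single bond.

What barrier would a reader of these structures guess? The forecaster reasoned that the barrier would be set by how far the two ring bonds must stretch before the new pi bonds start to pay back. It argued that carbon dioxide would be a poor partner in a cycloaddition. It expected the product diene to be only modestly stabilised. It expected the fluorophenyl group on C7 to help somewhat. It expected the barrier to stand above typical pericyclic values.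

What shape would the saddle point have? The forecaster judged the carbon-oxygen bond to be the weaker and more polarizable one. It expected C4-O8 to stretch further than C9-C3, with support from the aryl group. Both bonds should have to lengthen before the new pi systems form. The forecaster concluded that the transition state would be late, with a geometry closer to the products than to the reactant.

How high is the climb? The level is ωB97M-V/def2-TZVP//B3LYP-D3(BJ)/def2-SVP in the gas phase and the energies are given in electronic energy, unless something else is named; a barrier is counted from the minimum at the reactant end of the path. In the calculation, the barrier in electronic energy above the minimum at the reactant end of the path in the gas phase, always with the saddle point and the minima on both sides as optimised at B3LYP-D3(BJ)/def2-SVP, comes to 41.4 kcal/mol at B3LYP-D3(BJ)/def2-SVP, 44.6 kcal/mol at ωB97X-D/6-311+G(d,p), 49.0 kcal/mol at ωB97X-D/def2-SVP, 45.6 kcal/mol at ωB97X-D/def2-TZVP and 46.7 kcal/mol at ωB97M-V/def2-TZVP. The blind forecast of 40.0 kcal/mol for the barrier in electronic energy above the minimum at the reactant end of the path at ωB97M-V/def2-TZVP//B3LYP-D3(BJ)/def2-SVP in the gas phase came out 6.7 kcal/mol too low.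

What lies at the far end of the path? The step comes with a reaction energy in electronic energy between the minima at the two ends of the path at ωB97M-V/def2-TZVP//B3LYP-D3(BJ)/def2-SVP in the gas phase that comes to 1.8 kcal/mol.

What does a continuum medium do to the barrier? For the first of two media, going from the gas phase to a conductor-like polarizable continuum model of acetonitrile at B3LYP-D3(BJ)/def2-SVP, in electronic energy, lowers the barrier, counted from the reactant at its lowest located minimum, by 1.9 kcal/mol. For the second, going from the gas phase to a conductor-like polarizable continuum model of toluene at B3LYP-D3(BJ)/def2-SVP, in electronic energy, moves the barrier, counted from the reactant at its lowest located minimum, by 1.0 kcal/mol, which counts as about the same.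

Now the carbon-carbon bond of the ring. The computed path has a C9-C3 distance of 1.52 Å at the reactant end of the path and a C9-C3 distance of 1.80 Å at the transition state. The forecast of 2.08 Å for C9-C3 came out 0.28 Å too long.

Next comes the carbon-oxygen bond. The optimised structures have a C4-O8 distance of 1.43 Å at the reactant end of the path and a C4-O8 distance of 2.18 Å at the transition state. As for this distance, the forecast of 2.20 Å for C4-O8 came out 0.02 Å too long, which counts as a hit.

How far have the bonds come at the saddle point? Charges are IAO charges and bond orders are Wiberg bond orders in the IAO basis, at B3LYP-D3(BJ)/def2-SVP. The two breaking bonds show a bond order of 0.58 for C9-C3 at the transition state and a bond order of 0.29 for C4-O8. The three bonds bound for double-bond character show a bond order of 1.33 for C9-C1, a bond order of 1.45 for C7-C4 and a bond order of 1.53 for O8-C3. The remaining bond of the list shows a bond order of 1.37 for C1-C7. On the carbon that leaves with its oxygen, the path has C3 with a charge of 0.52 e at the reactant end of the path and C3 with a charge of 0.54 e at the transition state. The ring oxygen appears as O8 with a charge of -0.33 e at the reactant end of the path and O8 with a charge of -0.42 e at the transition state.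

C9-C3 has covered 39% of the way to its product bond order, and C4-O8 has covered 69% of the way to its product bond order. The two breaking bonds have made 54% of their change in bond order on average, with a synchronicity of 0.73 at the transition state. The blind forecast that the transition state would be late does not hold: this is a central transition state.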